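Consider the groups on the reacting atoms in `[CH:1]#[N+:2][S-:7].CC(C)[C:9]1=[CH:6]CCC1>>CC(C)[C@@:9]12CCC[C@@H:6]1[CH:1]=[N:2][S:7]2`. In the nitrile sulfide, C1 carries one hydrogen, N2 bears the formal positive charge and the terminal S7 bears the formal negative charge. In the alkene, C6 and C9 are the two carbons of the ring double bond: C6 carries a hydrogen, C9 carries an isopropyl group, and both belong to a five-membered carbon ring. The drawing joins C1 to C6 and S7 to C9, so two bonds form. C6-C9 drops to a single bond. C1-N2 is drawn as a triple bond on the left and as a double bond on the right. A new five-membered ring closes through C1, N2, S7, C9 and C6, and it shares the C6-C9 bond with the carbon ring.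

As drawn, from left to right, this step is a 1,3-dipolar cycloaddition of a nitrile sulfide to an alkene.

How high does this step stand above its starting molecules? And what becomes of that height as one passes from one kind of energy to the next? For a single saddle point, several numbers can be quoted as the barrier, each correct for what it counts. Unless something else is named, an energy here is an electronic energy at ωB97M-V/def2-TZVP on geometries from B3LYP-D3(BJ)/def2-SVP in the gas phase, and a barrier is counted from the separated molecules. For this step, the calculation finds a 9.5 kcal/mol barrier in electronic energy above the separated molecules at ωB97M-V/def2-TZVP//B3LYP-D3(BJ)/def2-SVP in the gas phase.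

Zero-point energy is the vibrational energy that a molecule retains even in its lowest vibrational state. Once it is included, the step shows a 10.6 kcal/mol barrier in electronic energy with zero-point energy above the separated molecules at ωB97M-V/def2-TZVP//B3LYP-D3(BJ)/def2-SVP in the gas phase. Going from electronic energy to electronic energy with zero-point energy at B3LYP-D3(BJ)/def2-SVP in the gas phase raises the barrier, counted from the separated molecules, by 1.2 kcal/mol.

Enthalpy is the next quantity, and here the step has a 9.9 kcal/mol barrier in enthalpy above the separated molecules at ωB97M-V/def2-TZVP//B3LYP-D3(BJ)/def2-SVP in the gas phase. Going from electronic energy to enthalpy at B3LYP-D3(BJ)/def2-SVP in the gas phase moves the barrier, counted from the separated molecules, by 0.5 kcal/mol, which counts as about the same.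

The passage to free energy brings a 21.8 kcal/mol barrier in free energy (harmonic, 1 atm) above the separated molecules at ωB97M-V/def2-TZVP//B3LYP-D3(BJ)/def2-SVP in the gas phase. Going from electronic energy to free energy (harmonic, 1 atm) at B3LYP-D3(BJ)/def2-SVP in the gas phase raises the barrier, counted from the separated molecules, by 12.3 kcal/mol.

The treatment of low modes is a further choice, and with it the step carries a 22.1 kcal/mol barrier in free energy (low modes after Grimme, 1 atm) above the separated molecules at ωB97M-V/def2-TZVP//B3LYP-D3(BJ)/def2-SVP in the gas phase.

The standard state comes last. The harmonic treatment there yields a 19.9 kcal/mol barrier in free energy (harmonic, 1 M) above the separated molecules at ωB97M-V/def2-TZVP//B3LYP-D3(BJ)/def2-SVP in the gas phase. With the low modes after Grimme, the calculation arrives at a 20.2 kcal/mol barrier in free energy (low modes after Grimme, 1 M) above the separated molecules at ωB97M-V/def2-TZVP//B3LYP-D3(BJ)/def2-SVP in the gas phase.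

Where does the path end?

The step has a reaction energy in electronic energy between the minima at the two ends of the path at B3LYP-D3(BJ)/def2-SVP in the gas phase that comes to -41.1 kcal/mol.

The step also has a reaction energy in electronic energy between the minima at the two ends of the path at ωB97M-V/def2-TZVP//B3LYP-D3(BJ)/def2-SVP in the gas phase that comes to -49.0 kcal/mol.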